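The hydrogen member: `C[c:7]1[n:5][n:9][cH:4][n:3][n:10]1.[CH:6]#[CH:8]>>C[C@@:7]12[N:5]=[N:9][C@@H:4]([N:3]=[N:10]1)[CH:8]=[CH:6]2`. The 2-pyridyl member: `C[c:7]1[n:5][n:9][cH:4][n:3][n:10]1.c1ccc([C:6]#[CH:8])nc1>>C[C@:7]12[N:5]=[N:9][C@H:4]([N:3]=[N:10]1)[CH:8]=[C:6]2c1ccccn1`.

Read from left to right, both reactions drawn here are of one class: each is a Diels-Alder reaction of an azine with an alkyne.

Same in both: the azine, a six-membered ring of two carbons and four nitrogens, so a tetrazine, with a methyl group on one carbon and a hydrogen on the other. Going round the ring: C7, N5, N9, C4, N3, N10, with the methyl group on C7 and the hydrogen on C4. Its partner is an alkyne with the triple bond C6-C8, and C8 bears a hydrogen in both. For the hydrogen member and the 2-pyridyl member alike, two bonds form: C7-C6 and C4-C8. Neither drawing has a bond breaking outright. The ring bonds reorganise: C7-N5, C7-N10, N3-C4 and N9-C4 drop to single bonds, N5-N9 and N10-N3 rise to double bonds, and C6-C8 goes from triple to double. The one change sits on C6: the hydrogen member has a hydrogen there, the 2-pyridyl member a pyridine ring joined through the ring carbon next to its nitrogen. C6 gains a bond in the reaction, so the changed group stands directly on a reacting atom. Each product is a bicycle with C7 and C4 as bridgeheads, linked by three two-atom bridges: N5-N9, N10-N3 and C8-C6, each drawn with a double bond. All four nitrogens stay in the product, and in the 2-pyridyl member's product the pyridine ring sits on the alkene carbon C6.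

At 1.0 kcal/mol or less a gap counts as too close to call; the two barriers have the same kind of zero: the separated molecules; electronic energy and the level B3LYP-D3(BJ)/def2-SVP apply to every barrier here; each structure is the one optimised in the gas phase, with the solvent model added by a single-point calculation. In the gas phase one finds a barrier of 14.2 kcal/mol for the hydrogen member and of 12.5 kcal/mol for the 2-pyridyl member; the gap is 1.7 kcal/mol, and the lower barrier is the 2-pyridyl member's. In a conductor-like polarizable continuum model of toluene, the hydrogen member has a barrier of 14.2 kcal/mol and the 2-pyridyl member one of 12.9 kcal/mol; between the two lies a gap of 1.3 kcal/mol, the 2-pyridyl member being the lower. From the gas phase to the conductor-like model of toluene the hydrogen member's barrier moves by 0.0 kcal/mol and the 2-pyridyl member's by +0.4 kcal/mol; with its sign, as the 2-pyridyl member's barrier less the hydrogen member's, the gap reads -1.7 kcal/mol and then -1.3 kcal/mol: a move of 0.4 kcal/mol. Over 150 counted pairs, made of 119 reactions of this class, the same change of medium moves a barrier by 0.2 kcal/mol in the median and a pair's gap by 0.2 kcal/mol, sizes without sign; eight of ten gaps move by 0.5 kcal/mol or less; of the 74 pairs whose gap is called in the gas phase, the order in the conductor-like model of toluene is the same in 60, the reverse in none and too close to call in 14; this pair is one of those counted. If a further pair of this class is in question, the gap in the gas phase stands for the gap in the conductor-like model of toluene, give or take 0.5 kcal/mol in eight cases of ten; a barrier by itself moves by 0.2 kcal/mol in the median, no further than a gap (0.2 kcal/mol); the 0.5 kcal/mol comes from the spread of the gaps' moves and says nothing of the error of the continuum model. For this pair the gap's move is 0.4 kcal/mol: within the 0.5 kcal/mol that covers eight cases of ten; the order of the two holds, with the 2-pyridyl member the lower in the gas phase as in the conductor-like model of toluene.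

How often such an estimate holds was counted on some computed cases of the class; for further cases it may hold less often.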